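`Clc1cccc(/[CH:1]=[S+:6]/[O-:7])c1.FC(F)(F)[C:9]#[CH:8]`

We start with the ring of five atoms in which the bonds change, C1, S6, O7, C9 and C8, and we write the whole step on the board: `Clc1cccc(/[CH:1]=[S+:6]/[O-:7])c1.FC(F)(F)[C:9]#[CH:8]>>FC(F)(F)[C:9]1=[CH:8][C@H:1](c2cccc(Cl)c2)[S:6][O:7]1`. The step drawn here, read from left to right, is a 1,3-dipolar cycloaddition of a sulfine (a thiocarbonyl oxide) to an alkyne.

Let us read the left side slowly. C1 carries one hydrogen and a phenyl ring with a chlorine meta to C1, and C1 is doubly bonded to S6. S6 is singly bonded to O7, and the drawing puts a formal positive charge on S6 and a formal negative charge on O7. The partner is the alkyne: C8 carries a hydrogen, C9 carries the trifluoromethyl group, and a triple bond joins the two.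

Now the right side. Two bonds form, C1-C8 and O7-C9. The product holds a five-membered ring, with S6 between C1 and O7. C1-S6 drops to a single bond. C8 and C9 are joined by a double bond in this ring. The drawing shows no formal charges on S6 and O7 here. The trifluoromethyl group stands on C9, next to O7, and the chlorophenyl ring stands on C1, next to C8.

With both sides on the board, we walk along the path from the left. For the numbers, what follows is electronic energy at B3LYP-D3(BJ)/def2-SVP in the gas phase wherever nothing else is named, with each barrier counted from the complex of the two partners. Also, bond orders are Wiberg bond orders in the IAO basis.

We look at the pair C1 and C8 and at the pair O7 and C9, the atoms of the two new bonds. 25% into the stretch of the path in which the bonds change, the electronic energy at B3LYP-D3(BJ)/def2-SVP in the gas phase stands at 11.1 kcal/mol above the complex of the two partners; C1-C8 is 2.40 Å long (bond order 0.17), O7-C9 is 2.24 Å long (0.17).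

Where does the transition state lie? The transition state comes at 39% of the stretch of the path in which the bonds change.

How high is that saddle point? In the calculation the climb comes to a 13.0 kcal/mol barrier in electronic energy above the complex of the two partners at B3LYP-D3(BJ)/def2-SVP in the gas phase, and beside it stands a 19.7 kcal/mol barrier in electronic energy above the complex of the two partners at ωB97M-V/def2-TZVP//B3LYP-D3(BJ)/def2-SVP in the gas phase.

What is the position of the transition state by the bonds themselves? Judged by how far the bond changes have come at the transition state, 29% on average (under 40% early, over 60% late), the transition state is early; the per cent of the stretch says where it lies on the way, which is another measure.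

The path runs in one stage.

We go on along the path and turn once more to C1-C8 and O7-C9, the two bonds that close the ring. 97% into the stretch of the path in which the bonds change, the electronic energy at B3LYP-D3(BJ)/def2-SVP in the gas phase stands at 40.3 kcal/mol below the complex of the two partners; C1-C8 is 1.63 Å long (bond order 0.96), O7-C9 is 1.41 Å long (1.01). At 97% of that stretch the path is not yet at its end: the energy there lies 21.0 kcal/mol above the minimum at the product end of the path. The step has a -61.3 kcal/mol reaction energy in electronic energy between the minima at the two ends of the path at B3LYP-D3(BJ)/def2-SVP in the gas phase. Oxidised sulfur needs a larger basis than def2-SVP. With the geometries unchanged, a better level, ωB97M-V/def2-TZVP, gives this step a reaction energy of -53.7 kcal/mol.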